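`Cl[C:6]#[N+:1][O-:3].CC[C:4](C(C)(C)C)=[S:5]`

Five atoms make up the ring in which the bonds change: C6, N1, O3, C4 and S5. What exactly connects them at each end of the step has to be read from the drawing: `Cl[C:6]#[N+:1][O-:3].CC[C:4](C(C)(C)C)=[S:5]>>CC[C@:4]1(C(C)(C)C)[O:3][N:1]=[C:6](Cl)[S:5]1`.

As drawn, from left to right, this step is a 1,3-dipolar cycloaddition of a nitrile oxide to a thiocarbonyl group.

Partner A is `[O-:3][N+:1]#[C:6]Cl`, which bears N1, O3 and C6, and partner B is `CC[C:4](=[S:5])C(C)(C)C`, which bears C4 and S5.

What can be trusted from the structures alone? C6 and S5 are unbonded on the left and joined on the right, and the same goes for O3 and C4, so two bonds form: C6-S5 and O3-C4. As drawn, S5-C4 drops to a single bond and C6-N1 drops to a double bond. Chlorine sits on C6, while C4 carries an ethyl group and a tert-butyl group. None of this tells us what the saddle point looks like, so that has to be established next.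

How long are the two new bonds there? The optimised structure, with a single imaginary frequency of 244i cm-1, has C6-S5 at 2.53 Å and O3-C4 at 2.50 Å at the transition state. The yardstick is a C6-S5 distance of 1.76 Å at the product end of the path and an O3-C4 distance of 1.46 Å.

Distances need a second measure beside them. Bond orders are Wiberg bond orders in the IAO basis and charges are IAO charges, at B3LYP-D3(BJ)/def2-SVP. How far has each new bond come on that measure? The saddle point carries a C6-S5 bond order of 0.21 at the transition state and an O3-C4 bond order of 0.15. In terms of progress, C6-S5 stands at 20% of its change in bond order, and O3-C4 stands at 16% of its change in bond order. Where does that place the saddle point, and does the path pass through one stage or several? The transition state is early, and along the path the bonds change in one stage.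

Does either partner hand charge to the other on the way there? The saddle point has a net charge of -0.01 e on partner A at the transition state and a net charge of 0.01 e on partner B at the transition state.

Energies are the remaining unknowns. Energies are given in electronic energy at M06-2X/def2-TZVP//B3LYP-D3(BJ)/def2-SVP in the gas phase, unless something else is named, and a barrier is counted from the complex of the two partners. What does it cost to bend each partner into shape? The electronic distortion energy of partner B at B3LYP-D3(BJ)/def2-SVP in the gas phase, 2.1 kcal/mol, is smaller than that of partner A, 8.5 kcal/mol. Opposite that cost stands an electronic interaction energy of -14.5 kcal/mol between the two distorted partners at the transition state at B3LYP-D3(BJ)/def2-SVP in the gas phase.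

How high is the barrier, and does the answer rest on one method alone? In the calculation, with the saddle point and the minima on both sides kept as optimised at B3LYP-D3(BJ)/def2-SVP, the barrier in electronic energy above the complex of the two partners in the gas phase comes to 4.7 kcal/mol at B3LYP-D3(BJ)/def2-SVP, 6.9 kcal/mol at M06-2X/6-31G(d), 5.0 kcal/mol at PBE0-D3(BJ)/def2-TZVP, 6.6 kcal/mol at ωB97M-V/def2-TZVP and 8.7 kcal/mol at M06-2X/def2-TZVP.

Where does the step end? The calculation arrives at a -48.3 kcal/mol reaction energy in electronic energy between the minima at the two ends of the path at M06-2X/def2-TZVP//B3LYP-D3(BJ)/def2-SVP in the gas phase.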